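`CS(=O)(=O)[C:4]([CH:7]=[CH2:2])=[CH2:5].O=C1OC[CH:8]=[CH:3]1`

Note to self on one cycloaddition step. The ring in which the bonds change runs C2, C7, C4, C5, C8, C3 and back to C2: at the saddle point the reacting atoms form a ring of six atoms, and the shape is exo. The whole step is `CS(=O)(=O)[C:4]([CH:7]=[CH2:2])=[CH2:5].O=C1OC[CH:8]=[CH:3]1>>CS(=O)(=O)[C:4]1=[CH:7][CH2:2][C@@H:3]2C(=O)OC[C@@H:8]2[CH2:5]1`.

Reading the drawn structures. The diene `CS(=O)(=O)[C:4]([CH:7]=[CH2:2])=[CH2:5]` carries the methylsulfonyl group on C4, an inner carbon of the four-carbon chain; C2 and C5 are its two methylene ends. The partner `O=C1OC[CH:8]=[CH:3]1` is a five-membered lactone ring with its double bond between C3 and C8, and C3 is the carbon next to the carbonyl group. C2-C3 forms and C5-C8 forms. C2-C7 drops to a single bond, C4-C5 drops to a single bond, C3-C8 drops to a single bond, and C7-C4 rises to a double bond. The product `CS(=O)(=O)[C:4]1=[CH:7][CH2:2][C@@H:3]2C(=O)OC[C@@H:8]2[CH2:5]1` has a new carbocycle fused to the lactone through C3 and C8, with the sulfonyl group still on C4.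

The saddle point and the minima on both sides were optimised at B3LYP-D3(BJ)/def2-SVP in the gas phase; every other level below is a single point on those structures. Questions to keep open while reading on. How high is the barrier at the level of the geometries? What does each other level say for the same step? By how much, and which way, does each one differ from the starting level?

Convention before any energy: unless something else is named, an energy here is an electronic energy at B3LYP-D3(BJ)/def2-SVP in the gas phase, and a barrier is counted from the separated molecules. For the climb to the saddle point I get a barrier of 10.6 kcal/mol in electronic energy above the separated molecules at B3LYP-D3(BJ)/def2-SVP in the gas phase. Next in the order of names comes a barrier of 19.9 kcal/mol in electronic energy above the separated molecules at B3LYP/def2-SVP//B3LYP-D3(BJ)/def2-SVP in the gas phase. With the other basis set, the result is a barrier of 10.4 kcal/mol in electronic energy above the separated molecules at B3LYP-D3(BJ)/6-31G(d)//B3LYP-D3(BJ)/def2-SVP in the gas phase. Then there is a barrier of 17.2 kcal/mol in electronic energy above the separated molecules at ωB97M-V/def2-TZVP//B3LYP-D3(BJ)/def2-SVP in the gas phase. The remaining single point yields a barrier of 16.5 kcal/mol in electronic energy above the separated molecules at ωB97X-D/6-311+G(d,p)//B3LYP-D3(BJ)/def2-SVP in the gas phase.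

Reaction energies, same order. The starting level has a reaction energy of -47.7 kcal/mol in electronic energy between the separate, relaxed molecules of the two sides at B3LYP-D3(BJ)/def2-SVP in the gas phase. After it stands a reaction energy of -40.0 kcal/mol in electronic energy between the separate, relaxed molecules of the two sides at B3LYP/def2-SVP//B3LYP-D3(BJ)/def2-SVP in the gas phase. Then comes a reaction energy of -47.2 kcal/mol in electronic energy between the separate, relaxed molecules of the two sides at B3LYP-D3(BJ)/6-31G(d)//B3LYP-D3(BJ)/def2-SVP in the gas phase. The fourth entry is a reaction energy of -48.0 kcal/mol in electronic energy between the separate, relaxed molecules of the two sides at ωB97M-V/def2-TZVP//B3LYP-D3(BJ)/def2-SVP in the gas phase. The fifth is a reaction energy of -49.9 kcal/mol in electronic energy between the separate, relaxed molecules of the two sides at ωB97X-D/6-311+G(d,p)//B3LYP-D3(BJ)/def2-SVP in the gas phase.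

Now the shifts of the barrier, same order again. In electronic energy in the gas phase, the change from B3LYP-D3(BJ)/def2-SVP to B3LYP/def2-SVP//B3LYP-D3(BJ)/def2-SVP raises the barrier, counted from the separated molecules, by 9.3 kcal/mol. In electronic energy in the gas phase, the change from B3LYP-D3(BJ)/def2-SVP to B3LYP-D3(BJ)/6-31G(d)//B3LYP-D3(BJ)/def2-SVP moves the barrier, counted from the separated molecules, by 0.2 kcal/mol, which counts as about the same. In electronic energy in the gas phase, the change from B3LYP-D3(BJ)/def2-SVP to ωB97M-V/def2-TZVP//B3LYP-D3(BJ)/def2-SVP raises the barrier, counted from the separated molecules, by 6.6 kcal/mol. In electronic energy in the gas phase, the change from B3LYP-D3(BJ)/def2-SVP to ωB97X-D/6-311+G(d,p)//B3LYP-D3(BJ)/def2-SVP raises the barrier, counted from the separated molecules, by 5.9 kcal/mol.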